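`O=[N+]([O-])c1ccc(/[CH:2]=[CH:8]\[O:4][CH2:9][C:1]#[CH:5])cc1`

Let us begin with what has to happen to the bonds: C2-C5 has to form and O4-C9 has to break, and you can see both in the reaction as drawn: `O=[N+]([O-])c1ccc(/[CH:2]=[CH:8]\[O:4][CH2:9][C:1]#[CH:5])cc1>>O=[N+]([O-])c1ccc([C@H:2]([CH:5]=[C:1]=[CH2:9])[CH:8]=[O:4])cc1`. As drawn, from left to right, this step is a propargyl Claisen-type [3,3]-sigmatropic rearrangement to an allene.

Read the left side with me. What does O4 connect? It sits between C8 and C9, so it is an ether oxygen with a vinyl carbon on one side and a methylene carbon on the other. What does C2 carry? It has the aromatic ring with the nitro group at the opposite ring position, and a double bond to C8. And C1 and C5? They are the two carbons of the triple bond, with C5 at the open end of the chain.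

Now count along that chain, from C2 through C8, O4, C9 and C1 to C5. You get six atoms, and the new bond joins the two ends of the chain.

Then read the right side. C8-O4 rises to a double bond, so C8 is now an aldehyde carbon. C2-C8 drops to a single bond. C9-C1 rises to a double bond, and C1-C5 goes from a triple to a double bond, so C5, C1 and C9 make up the allene. C2 now holds the ring, C8, C5 and one hydrogen.

That is all the drawing can tell you, so let us walk along the path. For what comes next, the level is B3LYP-D3(BJ)/def2-SVP in the gas phase and the energies are given in electronic energy, unless something else is named; a barrier is counted from the minimum at the reactant end of the path. By bond order is meant the Wiberg bond order in the IAO basis. The path runs in one stage.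

Keep your eye on the two bonds C2-C5 and O4-C9. At 1% of the stretch of the path in which the bonds change the electronic energy at B3LYP-D3(BJ)/def2-SVP in the gas phase is 16.2 kcal/mol above the minimum at the reactant end of the path, with C2-C5 at 2.70 Å (bond order 0.03), O4-C9 at 1.49 Å (0.86).

Do the two bonds change together or one after the other? Along the path O4-C9 changes before C2-C5. In numbers, O4-C9 is half changed at 35% of the stretch of the path in which the bonds change, and C2-C5 is half changed at 56% of that stretch.

Where does the transition state lie? The transition state lies at 37% of that stretch. Judged by how far the bond changes have come at the transition state, 40% on average (under 40% early, over 60% late), the transition state is central; the per cent of the stretch says where it lies on the way, which is another measure.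

How high is the climb to it? The calculation gives a barrier of 28.3 kcal/mol in electronic energy above the minimum at the reactant end of the path at B3LYP-D3(BJ)/def2-SVP in the gas phase. Right beside it stands a barrier of 33.7 kcal/mol in electronic energy above the minimum at the reactant end of the path at ωB97M-V/def2-TZVP//B3LYP-D3(BJ)/def2-SVP in the gas phase.

Now go back to C2, C5, O4 and C9 and look at them at the saddle point. At 37% of the stretch of the path in which the bonds change the electronic energy at B3LYP-D3(BJ)/def2-SVP in the gas phase is 28.3 kcal/mol above the minimum at the reactant end of the path, with C2-C5 at 2.35 Å (bond order 0.25), O4-C9 at 1.92 Å (0.43). At 37% of that stretch the path is not yet at its end: the energy there lies 45.6 kcal/mol above the minimum at the product end of the path. For the step as a whole you have a -17.3 kcal/mol reaction energy in electronic energy between the minima at the two ends of the path at B3LYP-D3(BJ)/def2-SVP in the gas phase.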